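Bonds to track in `CO[C:6]1=[CH:10][C@H:1]2[C:2](C(F)(F)F)=[CH:4][C@@H:9]1[C:3](=O)[O:7]2>>O=[C:3]=[O:7].CO[c:6]1[cH:9][cH:4][c:2](C(F)(F)F)[cH:1][cH:10]1`: C9-C3 and C1-O7, both of which break.

The step drawn here, read from left to right, is a retro-Diels-Alder loss of carbon dioxide from the bicyclic adduct of a 2-pyrone and an alkyne.

Now the reactant. It is a bicycle with C1 and C9 as bridgeheads, each bearing one hydrogen, and three two-atom bridges running between them. One bridge is the C6-C10 double bond: C10 bears a hydrogen and is bonded to C1, while C6 bears the methoxy group and is bonded to C9. Another bridge is the C2-C4 double bond: C2 bears the trifluoromethyl group and is bonded to C1, while C4 bears a hydrogen and is bonded to C9. The remaining bridge is the lactone link, with O7 on C1 and C3 on C9; C3 also bears the carbonyl oxygen, and O7-C3 is the single bond of the ester. The four alkene carbons and the two bridgeheads make up a six-membered carbon ring.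

Breaking C9-C3 and C1-O7 releases the lactone bridge as carbon dioxide: C3 now bears two oxygens, and O7-C3 rises to a double bond. The six-membered carbon ring is now a benzene ring, with C9-C4, C9-C6, C2-C1 and C1-C10 as new ring bonds with double-bond character. C1 has lost its oxygen and C9 its carbonyl carbon, and each now bears a hydrogen as its one substituent.

Counted from the reactant at its lowest located minimum: electronic energies, gas phase, geometries from B3LYP-D3(BJ)/def2-SVP throughout.

This step's barrier reads 13.4 kcal/mol at B3LYP-D3(BJ)/def2-SVP and 11.4 kcal/mol at B3LYP-D3(BJ)/def2-TZVP, a move by -2.0 kcal/mol.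

Eight of ten of the 357 steps of its class computed alike show a move between -2.0 kcal/mol and -1.3 kcal/mol, with a median of -1.6 kcal/mol: this step lies at the lower edge of that span.

What to allow for on a next step of this class computed alike: 0.4 kcal/mol around the barrier at B3LYP-D3(BJ)/def2-SVP with the class's median added, as in eight of ten or more of these steps.

If nothing is added, this step's barrier at B3LYP-D3(BJ)/def2-SVP is 2.0 kcal/mol off the one at B3LYP-D3(BJ)/def2-TZVP; the sum with the median, 11.8 kcal/mol, is 0.4 kcal/mol off, within the allowance.

This step is itself among the 357 steps counted.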